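Which bonds change in `c1c[cH:5][n:9][n:2][cH:7]1.C[C:4]#[C:1]Br>>C[c:4]1[cH:7]cc[cH:5][c:1]1Br.[N:2]#[N:9]`, and what do the molecules on each side look like?

Two bonds have to be made, C7-C4 and C5-C1, and two have to be broken, C7-N2 and N9-C5. The step drawn here, read from left to right, is a Diels-Alder reaction of a triazine or pyridazine with an alkyne in which dinitrogen leaves in the same kinetic step. From the saddle point the path followed at this level leads down to the aromatic ring and dinitrogen and passes the bicyclic adduct's geometry without stopping at a minimum.

Take the left side one molecule at a time. The first is pyridazine, `c1c[cH:5][n:9][n:2][cH:7]1`, a six-membered ring with two neighbouring nitrogens, N2 and N9. In that ring C7 is bonded to N2 and C5 to N9, and each of these two carbons carries one hydrogen. The second molecule is the alkyne `C[C:4]#[C:1]Br`, a chain of three carbons with a triple bond between C4 and C1. C4 carries a methyl group, and C1 carries a bromine atom.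

The right side also holds two molecules. The first is `C[c:4]1[cH:7]cc[cH:5][c:1]1Br`, a benzene ring with its methyl group on C4 and its bromine atom on the neighbouring C1. The other four ring carbons are the four carbons of the pyridazine. The alkyne's triple bond C4-C1 is a ring bond on this side. The second product is dinitrogen, `[N:2]#[N:9]`, in which N2 and N9 share a triple bond, where N2-N9 was a ring bond of the pyridazine.

By reaction energy is meant the difference between the separate, relaxed molecules of the two sides; the comparison is of electronic energies in the gas phase; both levels are run on one set of geometries, from B3LYP-D3(BJ)/def2-SVP. The reaction energy of this step is -103.7 kcal/mol at M06-2X/def2-TZVP, -105.8 kcal/mol at ωB97M-V/def2-TZVP; the shift is -2.1 kcal/mol. In this class, with 156 steps counted, the shift has its median at -1.3 kcal/mol; -2.0 kcal/mol to -0.8 kcal/mol holds eight of ten; among those counted, this step lies under that span. As to a further step of the class, its reaction energy at M06-2X/def2-TZVP less 1.3 kcal/mol stands for the one at ωB97M-V/def2-TZVP, with a margin of 0.7 kcal/mol, as far as that span reaches from the median; what the margin covers is the shift's spread among the counted steps, not the error of either level. For this step the rule yields -103.7 kcal/mol less 1.3 kcal/mol, that is -105.0 kcal/mol, where ωB97M-V/def2-TZVP gives -105.8 kcal/mol; 0.8 kcal/mol apart, outside the margin.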